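Before any energy, what does the drawing itself show? Take the reaction as drawn: `CO[C:4]1=[CH:6]C[CH:8]=[CH:9]1.CC(=O)OC[CH:3]=[O:5]>>CO[C:4]1=[CH:9][C@H:8]2C[C@@H:6]1[O:5][C@@H:3]2COC(C)=O`. C4 carries a methoxy group and stands next to C6, one of the two ring carbons that gain a new bond; the other is C8. C3 is an aldehyde carbon, and it carries the acetoxymethyl group. The step drawn here, read from left to right, is a hetero-Diels-Alder reaction of a diene with a heterodienophile. C8-C3 forms and C6-O5 forms. C3-O5 drops to a single bond, C8-C9 and C4-C6 each drop to a single bond, and C9-C4 rises to a double bond. At the transition state the reacting atoms form a ring of six atoms, and the shape is exo.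

How high is the barrier to all this, and high above what? A sceptic wants the reference fixed before accepting any number. The level is ωB97M-V/def2-TZVP//B3LYP-D3(BJ)/def2-SVP in the gas phase, the energies are given in electronic energy and a barrier is counted from the separated molecules, unless something else is named. The step has a barrier of 22.7 kcal/mol in electronic energy above the separated molecules at ωB97M-V/def2-TZVP//B3LYP-D3(BJ)/def2-SVP in the gas phase.

Is that the only honest starting point? The two partners also form a complex, and that minimum is a zero of its own. The same saddle point carries a barrier of 29.0 kcal/mol in electronic energy above the complex of the two partners at ωB97M-V/def2-TZVP//B3LYP-D3(BJ)/def2-SVP in the gas phase. The geometries themselves come with a barrier of 18.2 kcal/mol in electronic energy above the separated molecules at B3LYP-D3(BJ)/def2-SVP in the gas phase. Counted from the complex of the two partners the barrier in electronic energy at B3LYP-D3(BJ)/def2-SVP in the gas phase is 9.2 kcal/mol higher than counted from the separated molecules. The depth of the complex is no sharp number here: in a double-zeta basis close partners borrow each other's basis functions, and that lowers both the complex and the transition state by a few kcal/mol against the separated molecules.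

Now keep those geometries and replace the method: what happens to the number? The barrier in electronic energy above the separated molecules in the gas phase, always with the saddle point and the minima on both sides as optimised at B3LYP-D3(BJ)/def2-SVP, comes to 18.2 kcal/mol at B3LYP-D3(BJ)/def2-SVP, 21.7 kcal/mol at B3LYP-D3(BJ)/def2-TZVP, 18.2 kcal/mol at PBE0-D3(BJ)/def2-TZVP, 22.3 kcal/mol at ωB97X-D/6-311+G(d,p) and 22.7 kcal/mol at ωB97M-V/def2-TZVP. Which shift belongs to which replacement? One replacement keeps the functional: in electronic energy in the gas phase, the change from B3LYP-D3(BJ)/def2-SVP to B3LYP-D3(BJ)/def2-TZVP//B3LYP-D3(BJ)/def2-SVP raises the barrier, counted from the separated molecules, by 3.5 kcal/mol. A second swaps the functional as well: in electronic energy in the gas phase, the change from B3LYP-D3(BJ)/def2-SVP to PBE0-D3(BJ)/def2-TZVP//B3LYP-D3(BJ)/def2-SVP moves the barrier, counted from the separated molecules, by 0.0 kcal/mol: the two values count as about the same. A third does so with another basis: in electronic energy in the gas phase, the change from B3LYP-D3(BJ)/def2-SVP to ωB97X-D/6-311+G(d,p)//B3LYP-D3(BJ)/def2-SVP raises the barrier, counted from the separated molecules, by 4.1 kcal/mol.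

What remains to be asked is whether the surroundings of the molecules move this barrier. One solvent gives two results, one from each model: the barrier, counted from the separated molecules, moves by 0.7 kcal/mol on the way from the gas phase into a conductor-like polarizable continuum model of toluene, at B3LYP-D3(BJ)/def2-SVP, in electronic energy: the two values count as about the same; the barrier, counted from the separated molecules, rises by 1.7 kcal/mol on the way from the gas phase into the SMD (solvation model based on density) continuum model of toluene, at B3LYP-D3(BJ)/def2-SVP, in electronic energy. The second solvent also comes in two models: the barrier, counted from the separated molecules, rises by 1.4 kcal/mol on the way from the gas phase into a conductor-like polarizable continuum model of acetonitrile, at B3LYP-D3(BJ)/def2-SVP, in electronic energy; the barrier, counted from the separated molecules, rises by 2.3 kcal/mol on the way from the gas phase into the SMD (solvation model based on density) continuum model of acetonitrile, at B3LYP-D3(BJ)/def2-SVP, in electronic energy.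

And where does the step lead? The reaction shows a 0.7 kcal/mol reaction energy in electronic energy between the minima at the two ends of the path at B3LYP-D3(BJ)/def2-SVP in the gas phase. The step shows a -3.5 kcal/mol reaction energy in electronic energy between the minima at the two ends of the path at ωB97M-V/def2-TZVP//B3LYP-D3(BJ)/def2-SVP in the gas phase.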